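`C[C:9](C)([NH:4][CH3:8])[CH:2](N)O`

All right, let us read the board slowly. C9 carries two methyl groups and is joined to N4 and to C2. C2 carries an amino group, a hydroxyl group and one hydrogen. N4 bears a hydrogen and the methyl carbon C8, and H8 is one of the hydrogens on C8. We can trace a chain from C2 through C9 and N4 to C8 and on to H8.

Here is the reaction as drawn: `C[C:9](C)([NH:4][CH3:8])[CH:2](N)O>>C[C-:9](C)[NH+:4]=[CH2:8].N[CH2:2]O`. Reading across the arrow, C2-H8 forms, while C9-C2 and C8-H8 break, and C8-N4 rises to a double bond. One fragment, `[CH2:8]=[NH+:4][C-:9](C)C`, has a positive charge on N4 and a negative charge on C9. The other fragment is `NCO`.

What would we say from the drawing alone? The forecaster reasoned that nothing in the reactant would make that charge-separated fragment cheap. The forecaster expected a strongly uphill step and a barrier beyond ordinary pericyclic ranges. The forecaster judged that such a step would have a late transition state. The forecaster argued that C9-C2 would stretch first as the weakest link. The forecaster mistakenly reasoned that negative charge building at C9 would make H8 acidic enough to leave, though a nearby negative charge in fact makes a hydrogen less acidic. It expected C8-H8 to change before C2-H8. It also expected two stages along the path because the carbon-carbon rupture and the hydrogen shift would be out of step.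

Now we turn to the calculation, and we must agree on what an energy means. Unless something else is named, an energy here is an electronic energy at B3LYP-D3(BJ)/def2-SVP in the gas phase, and a barrier is counted from the minimum at the reactant end of the path. We also agree on our measure of a bond. The bond orders are of Wiberg's kind, in the IAO basis.

We put a finger on H8 and on C9-C2. At 1% of the stretch of the path in which the bonds change the electronic energy at B3LYP-D3(BJ)/def2-SVP in the gas phase is 29.3 kcal/mol above the minimum at the reactant end of the path, with C2-H8 at 2.32 Å (bond order 0.01), C9-C2 at 1.96 Å (0.80), C8-H8 at 1.09 Å (0.94).

Where does the transition state lie? The transition state lies at 76% of the stretch of the path in which the bonds change.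

We go back to C2-H8, C9-C2 and C8-H8 at that point. At 76% of the stretch of the path in which the bonds change the electronic energy at B3LYP-D3(BJ)/def2-SVP in the gas phase is 77.1 kcal/mol above the minimum at the reactant end of the path, with C2-H8 at 1.51 Å (bond order 0.39), C9-C2 at 2.71 Å (0.27), C8-H8 at 1.31 Å (0.55).

How high is the climb? The calculation gives a barrier in electronic energy above the minimum at the reactant end of the path at ωB97M-V/def2-TZVP//B3LYP-D3(BJ)/def2-SVP in the gas phase that comes to 86.9 kcal/mol. Beside it stands a barrier in electronic energy above the minimum at the reactant end of the path at B3LYP-D3(BJ)/def2-SVP in the gas phase that comes to 77.1 kcal/mol. The blind forecast of 68.0 kcal/mol for the barrier in electronic energy above the minimum at the reactant end of the path at B3LYP-D3(BJ)/def2-SVP in the gas phase came out 9.1 kcal/mol too low.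

How far have the bonds come at that saddle point? The blind forecast that the transition state would be late does not hold: judged by how far the bond changes have come at the transition state, 51% on average (under 40% early, over 60% late), the transition state is central; the per cent of the stretch says where it lies on the way, which is another measure.

Now C9-C2. At the transition state, C9-C2 is further along than C2-H8, and C9-C2 is further along than C8-H8 at the transition state.

The blind forecast that C8-H8 would change before C2-H8 along the path stays open: the calculation does not settle it. C2-H8 reaches half of its change at 78% of the stretch of the path in which the bonds change, and C8-H8 reaches half of its change at 78% of that stretch. For the carbon-carbon bond, C9-C2 reaches half of its change at 59% of that stretch.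

And the shape of the path? The blind forecast that the path would run in two stages does not hold: along the path the bonds change in one stage.

Finally, the point at 76% of the stretch of the path in which the bonds change is not the path's end: its energy stands 36.6 kcal/mol above the minimum at the product end of the path. Then comes a 40.5 kcal/mol reaction energy in electronic energy between the minima at the two ends of the path at B3LYP-D3(BJ)/def2-SVP in the gas phase. This step's reaction energy is better taken from ωB97M-V/def2-TZVP, which on the same geometries gives +48.7 kcal/mol.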